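What is the barrier of the step drawn below, and how far does that number differ from level to level on one set of optimised structures?

In `C[S@+:1]([CH-:4]C1CC1)[C:2](C)(C)[CH3:8]`, S1 carries the formal positive charge and three carbon groups: a methyl group, a tert-butyl group bound through its quaternary carbon C2, and C4. C4 carries the formal negative charge, one hydrogen and a cyclopropyl ring. C2 holds two methyl groups and C8, a third methyl carbon, and H8 is one of the hydrogens on C8. C4 and H8 are thus linked through a chain of S1, C2 and C8.

The reaction as drawn is `C[S@+:1]([CH-:4]C1CC1)[C:2](C)(C)[CH3:8]>>C[S:1][CH2:4]C1CC1.C[C:2](C)=[CH2:8]`.

The step drawn here, read from left to right, is an alpha',beta elimination of a free sulfonium ylide over five centres, the ylide carbon taking the beta hydrogen, giving an alkene and a sulfide.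

Read bond by bond, H8-C4 forms, H8-C8 breaks and C2-S1 breaks, while C8-C2 rises to a double bond. S1 ends as the neutral sulfur of `C[S:1][CH2:4]C1CC1`, with its methyl group and C4 on it, and C2 and C8 end as the double bond of `C=C(C)C`. Both formal charges are gone on the right-hand side.

The saddle point of this step and the minima on both sides were optimised at B3LYP-D3(BJ)/def2-SVP, in the gas phase. Two further levels, B3LYP/def2-SVP and B3LYP-D3(BJ)/def2-TZVP, are single points on those structures. How high does the saddle point stand above the reactant at the geometry's own level? What shift in the barrier comes with each further level, and what do the reaction energies come to?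

Throughout, the level is B3LYP-D3(BJ)/def2-SVP in the gas phase, the energies are given in electronic energy and a barrier is counted from the reactant at its lowest located minimum, unless something else is named.

Take the level that keeps the basis set of the geometries: going from B3LYP-D3(BJ)/def2-SVP to B3LYP/def2-SVP//B3LYP-D3(BJ)/def2-SVP, in electronic energy in the gas phase, moves the barrier, counted from the reactant at its lowest located minimum, by 0.6 kcal/mol: the two values count as about the same. Then take the level with the other basis set: going from B3LYP-D3(BJ)/def2-SVP to B3LYP-D3(BJ)/def2-TZVP//B3LYP-D3(BJ)/def2-SVP, in electronic energy in the gas phase, raises the barrier, counted from the reactant at its lowest located minimum, by 4.0 kcal/mol.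

The barriers themselves come next, level by level: one set of structures, the saddle point and the minima on both sides as optimised at B3LYP-D3(BJ)/def2-SVP, gives a barrier in electronic energy above the reactant at its lowest located minimum in the gas phase of 10.0 kcal/mol at B3LYP-D3(BJ)/def2-SVP, 9.4 kcal/mol at B3LYP/def2-SVP and 14.0 kcal/mol at B3LYP-D3(BJ)/def2-TZVP.

The two sides of the equation remain. For the geometry's own level, the calculation gives a reaction energy of -31.1 kcal/mol at B3LYP-D3(BJ)/def2-SVP in the gas phase, in electronic energy, between the separate, relaxed molecules of the two sides. Next comes a reaction energy of -40.7 kcal/mol at B3LYP/def2-SVP//B3LYP-D3(BJ)/def2-SVP in the gas phase, in electronic energy, between the separate, relaxed molecules of the two sides. The last of the three is a reaction energy of -30.1 kcal/mol at B3LYP-D3(BJ)/def2-TZVP//B3LYP-D3(BJ)/def2-SVP in the gas phase, in electronic energy, between the separate, relaxed molecules of the two sides.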